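For the step `C[C:2]#[C:8][CH2:4][N@@+:1](C)(c1ccoc1)[O-:3]>>C[C:2](=[C:8]=[CH2:4])[O:3][N:1](C)c1ccoc1`, how high is the barrier at each of four levels of theory, and how far do those barriers lie apart?

The bond C2-O3 has to form and the bond C4-N1 has to break. In the reactant, N1 carries a methyl group, a furan ring, the oxygen O3 and the methylene carbon C4; it bears a formal positive charge and O3 a formal negative one. C4 is joined to C8, and C8 is triply bonded to C2, which carries the second methyl group. In the product, O3 is bonded to C2, the nitrogen-oxygen bond is still there, and neither of these two atoms bears a formal charge. C8-C4 rises to a double bond, and C2-C8 drops from a triple to a double bond, which leaves C2, C8 and C4 as an allene. As drawn, from left to right, this step is a [2,3] shift of propargylamine N-oxides to O-allenyl hydroxylamines.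

The saddle point and the minima on both sides were optimised at B3LYP-D3(BJ)/def2-SVP in the gas phase. Every other level named below is a single point on those structures. How high does the saddle point stand at the level of the geometry? What do the single points give for it, and what for the energy of the whole step? How far does each barrier lie from the one at the geometry's own level?

Throughout, energies are given in electronic energy at B3LYP-D3(BJ)/def2-SVP in the gas phase and a barrier is counted from the reactant at its lowest located minimum, unless something else is named. For the geometry's own level, the calculation finds a barrier that comes to 12.3 kcal/mol above the reactant at its lowest located minimum, in electronic energy at B3LYP-D3(BJ)/def2-SVP in the gas phase. The first single point on these structures yields a barrier that comes to 13.4 kcal/mol above the reactant at its lowest located minimum, in electronic energy at B3LYP-D3(BJ)/def2-TZVP//B3LYP-D3(BJ)/def2-SVP in the gas phase. The second single point brings a barrier that comes to 21.6 kcal/mol above the reactant at its lowest located minimum, in electronic energy at M06-2X/6-31G(d)//B3LYP-D3(BJ)/def2-SVP in the gas phase. The third gives a barrier that comes to 22.3 kcal/mol above the reactant at its lowest located minimum, in electronic energy at M06-2X/def2-TZVP//B3LYP-D3(BJ)/def2-SVP in the gas phase.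

Now the energy of the whole step, from the charged reactant to the neutral-looking product. The geometry's own level assigns it a reaction energy of -22.7 kcal/mol between the reactant and the product, each at its lowest located minimum, in electronic energy at B3LYP-D3(BJ)/def2-SVP in the gas phase. The first single point comes out with a reaction energy of -18.2 kcal/mol between the reactant and the product, each at its lowest located minimum, in electronic energy at B3LYP-D3(BJ)/def2-TZVP//B3LYP-D3(BJ)/def2-SVP in the gas phase. The second has a reaction energy of -17.5 kcal/mol between the reactant and the product, each at its lowest located minimum, in electronic energy at M06-2X/6-31G(d)//B3LYP-D3(BJ)/def2-SVP in the gas phase. The third has a reaction energy of -14.4 kcal/mol between the reactant and the product, each at its lowest located minimum, in electronic energy at M06-2X/def2-TZVP//B3LYP-D3(BJ)/def2-SVP in the gas phase.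

What remains is the distance of each barrier from the reference, in the same order of levels. For the first single point, with B3LYP-D3(BJ)/def2-SVP as the reference, B3LYP-D3(BJ)/def2-TZVP//B3LYP-D3(BJ)/def2-SVP gives a barrier, counted from the reactant at its lowest located minimum, that is 1.1 kcal/mol higher, in electronic energy in the gas phase. For the second, with B3LYP-D3(BJ)/def2-SVP as the reference, M06-2X/6-31G(d)//B3LYP-D3(BJ)/def2-SVP gives a barrier, counted from the reactant at its lowest located minimum, that is 9.3 kcal/mol higher, in electronic energy in the gas phase. For the third, with B3LYP-D3(BJ)/def2-SVP as the reference, M06-2X/def2-TZVP//B3LYP-D3(BJ)/def2-SVP gives a barrier, counted from the reactant at its lowest located minimum, that is 10.0 kcal/mol higher, in electronic energy in the gas phase.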